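`C1N(C[C@H](C[C@H]1N)N)c1nc(nc(Nc2[c:5]c(OC[CH:2]=[CH2:7])c(C(=O)N3c4ccc(cc4CC3)Br)cc2)n1)N1C[C@H](C[C@H](C1)N)N`

C2-C5 and C7-C2 are the two bonds to read in the drawn reaction: `C1N(C[C@H](C[C@H]1N)N)c1nc(nc(Nc2[c:5]c(OC[CH:2]=[CH2:7])c(C(=O)N3c4ccc(cc4CC3)Br)cc2)n1)N1C[C@H](C[C@H](C1)N)N>>c1c(ccc2N(CCc12)C(c1c2[c:5](c(cc1)Nc1nc(nc(n1)N1C[C@H](N)C[C@H](N)C1)N1C[C@H](N)C[C@@H](C1)N)[C@@H:2](CO2)[CH2:7])=O)Br`. C2-C5 forms, and no bond breaks as drawn. C7-C2 becomes single. On the left, C5 is the radical carbon of the aryl ring. One ring neighbour of C5 carries the allyl oxygen, and the other carries the nitrogen that links this ring to the triazine. The amide group sits on the ring carbon next to the one bearing oxygen. C2 is the inner alkene carbon, bonded to the methylene on oxygen, and C7 is the terminal alkene carbon. In the product the new ring holds that oxygen, and the radical centre sits on C7, a methylene hanging off C2. As drawn, the step is an attack of an aryl radical on an allyl group that makes a five-membered ring.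

How close do C5 and C2 come at the saddle point? How much does C7-C2 stretch there? How high is the climb, and where does the step finish?

In the reactant the calculation yields a C7-C2 length of 1.32 Å at the path's start. The transition state shows C2-C5 measuring 2.34 Å at the transition state, together with C7-C2 of length 1.34 Å at the transition state. The product has a C2-C5 length of 1.52 Å at the path's product end and a C7-C2 distance of 1.49 Å at the path's product end.

Now the energies: barriers count from the minimum on the reactant side, in gas-phase electronic energy. The origin of both geometries and energies is the neural network potential OrbMol v2. The closure of the ring faces a 3.6 kcal/mol barrier. The balance of the step is a -34.8 kcal/mol reaction energy, from start to end of the path. The path began from one starting conformer. The potential approximates ωB97M-V/def2-TZVPD.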